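The forecaster could see the drawn structures and the bonds that change, and it could see no number of the calculation. It had no energy, no length and no bond order to lean on. The reaction as drawn is `Clc1ccc([N:1]=[N+:5]=[N-:3])cc1.O=C1OC[CH:4]=[CH:2]1>>O=C1OC[C@H:4]2[N:1](c3ccc(Cl)cc3)[N:5]=[N:3][C@@H:2]12`. The step drawn here, read from left to right, is a 1,3-dipolar cycloaddition of an azide to an alkene. Partner A is `[N-:3]=[N+:5]=[N:1]c1ccc(Cl)cc1`, which bears N1, N3 and N5, and partner B is `O=C1[CH:2]=[CH:4]CO1`, which bears C2 and C4. In the drawing, N1 carries the chlorophenyl ring and N3 is the terminal nitrogen, with N5 between them. In partner B the double bond joins C2 and C4. C2 is attached to the carbonyl carbon of the ring ester, and C4 is attached to the ring methylene. Two bonds form, N1-C4 and N3-C2, and a new ring of five atoms closes onto the ring of partner B. In the same drawing, C4-C2 drops to a single bond and N1-N5 drops to a single bond.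

The forecaster reasoned that the azide would act as the dipole and that the carbonyl group would lower the frontier orbitals of the alkene. The forecaster expected the highest occupied orbital of the azide to meet the lowest unoccupied orbital of the alkene, with N1 pairing with C4. On that pairing, N1-C4 should be the shorter forming bond at the transition state, and N3-C2 should trail it. The forecaster thought that bending the azide and disrupting the pi bond of the alkene would cost energy, and it thought that the ester group would lower the barrier somewhat. The forecaster reasoned that a strongly exothermic step should pass an early transition state, with both forming bonds still long. The forecaster guessed one figure for the barrier and one for each forming bond.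

The first question for the calculation is the height of the climb. Here the level is PBE0-D3(BJ)/def2-TZVP//B3LYP-D3(BJ)/def2-SVP in the gas phase, energies are told in electronic energy and a barrier is measured from the separated molecules, save where something else is named. A first figure for the climb is a barrier of 13.7 kcal/mol above the separated molecules, in electronic energy at B3LYP-D3(BJ)/def2-SVP in the gas phase. Broken into distortion and interaction, the 22.6 kcal/mol of electronic energy to distort partner A, the 8.8 kcal/mol of electronic energy to distort partner B and the electronic interaction energy of -17.7 kcal/mol between them add up to the barrier of 13.7 kcal/mol in electronic energy above the separated molecules at B3LYP-D3(BJ)/def2-SVP in the gas phase. For the same saddle point the calculation also has a barrier of 16.5 kcal/mol above the separated molecules, in electronic energy at PBE0-D3(BJ)/def2-TZVP//B3LYP-D3(BJ)/def2-SVP in the gas phase. The blind forecast of 20.0 kcal/mol for the barrier in electronic energy above the separated molecules at PBE0-D3(BJ)/def2-TZVP//B3LYP-D3(BJ)/def2-SVP in the gas phase proved 3.5 kcal/mol too high. Between the two ends of the step stands a reaction energy that comes to -24.3 kcal/mol between the separate, relaxed molecules of the two sides, in electronic energy at PBE0-D3(BJ)/def2-TZVP//B3LYP-D3(BJ)/def2-SVP in the gas phase.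

Attention then moves to the geometry of the saddle point. The optimised structure has N1-C4 measuring 2.07 Å at the transition state. The forecast of 2.15 Å for N1-C4 proved 0.08 Å too long, which counts as a hit. Its partner bond appears as N3-C2 measuring 2.12 Å. The forecast of 2.35 Å for N3-C2 proved 0.23 Å too long. Side by side, N1-C4 at the transition state, 2.07 Å, is shorter than N3-C2, 2.12 Å. The closed ring has N1-C4 measuring 1.46 Å at the product end of the path and N3-C2 measuring 1.49 Å.

How far the bonds have come needs a scale of its own: by bond order is meant the Wiberg bond order in the IAO basis, by charge the IAO charge, at B3LYP-D3(BJ)/def2-SVP. The saddle point carries N1-C4 with a bond order of 0.37 at the transition state and N3-C2 with a bond order of 0.37. In the same structure the calculation finds N1-N5 with a bond order of 1.36, C4-C2 with a bond order of 1.44 and N3-N5 with a bond order of 2.11. Along the path N1-C4 and N3-C2 change together, and the path runs in one stage. Expressed as progress, N1-C4 has covered 39% of the way to its product bond order at the transition state, and N3-C2 has covered 37% of the way to its product bond order. On average the two forming bonds stand at 38% of their change in bond order. At the transition state, N1-C4 and N3-C2 are about equally far along. The blind forecast that the transition state would be early holds: this is an early transition state.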